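`c1c2c(cc(c1)NC(c1n[n:7][n:1](-[c:9]3[c:6](ccc[cH:8]3)[CH3:4])[c:5]1[CH3:3])=O)cccc2`

The single bond N1-C9 is the axis of this case: it joins a triazole ring to a benzene ring in `c1c2c(cc(c1)NC(c1n[n:7][n:1](-[c:9]3[c:6](ccc[cH:8]3)[CH3:4])[c:5]1[CH3:3])=O)cccc2`. What happens here is the passage of two linked aromatic rings through one plane. Both ends of the path carry the same bonds, and the whole event is a turn about that axis. A neural network potential named OrbMol v2 supplied both geometries and energies. The triazole ring has five atoms, three of them nitrogen, and N1 is bonded to both N7 and C5, just as C9 is bonded to both C6 and C8. That ring also holds, on the carbon bonded to C5, a carboxamide whose nitrogen bears a naphthyl group; this arm lies away from N1 and from the benzene ring. Next to the axis, C6 bears a methyl group, C8 bears a hydrogen, C5 bears a methyl group and N7 is bare. Each ring offers the other one flank with a methyl group and one flank without. The drawing leaves several matters open. How far must the rings turn, and which flanks meet on the way? How near do the atoms around the axis come at the crossing? Do the axis bond and the angle at C9 give way? How much energy does the passage take, and where does it end?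

The twist of one ring against the other moves from about 65° through 0° at the top of the barrier to about 70°, and the dihedral angle C5-N1-C9-C6 measures 180° at the top of the barrier. At the top of the barrier C5 faces C8 and N7 faces C6. A second flat form, C5 beside C6, was left out. The named hydrogens sit as follows: H3 belongs to the methyl group on C5, H8 sits on C8, and H4 belongs to the methyl group on C6. At the top of the barrier, where C5 meets C8, H3···H8 is down to 2.03 Å, and at the top of the barrier, where N7 meets C6, N7···H4 is down to 2.49 Å. At the top of the barrier N1-C9 measures 1.44 Å; it is 1.43 Å in the starting form and 1.43 Å in the final form. In the starting form the angle N1-C9-C6 is 119°, at the top of the barrier 122°, in the final form 119°. Counting starts at the starting form, with gas-phase electronic energy, save where noted. The passage crosses a saddle point 8.8 kcal/mol above the start in electronic energy. The path began from one initial conformer. The same passage requires 11.2 kcal/mol as the free energy of activation at 298 K (Grimme's treatment of low modes). The end lies at 0.0 kcal/mol in electronic energy against the start, which counts as level, and in free energy at 298 K the end lies at -0.2 kcal/mol against the start. The potential approximates ωB97M-V with def2-TZVPD.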